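Each ketene in `CCC(C)=[C:2]=[O:3].CO[C:8](C)=[C:6]=O>>CC/C(C)=[C:2]1/[O:3][C:6](=O)[C@:8]1(C)OC` carries two groups on its end carbon, and those groups differ between the partners. The step drawn here, read from left to right, is a [2+2] cycloaddition of two ketenes to a 4-alkylidene beta-lactone (the diketene type).

In `CCC(C)=[C:2]=[O:3]` the end carbon bears an ethyl group and a methyl group. That carbon has no label and stands next to C2, the central ketene carbon, which is double-bonded to it on one side and to O3 on the other. In `CO[C:8](C)=[C:6]=O` the end carbon is C8 itself, and it bears a methoxy group and a methyl group. Its neighbour C6 is the central ketene carbon, double-bonded to C8 on one side and to its own oxygen on the other.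

The two molecules react through different parts of the ketene unit. The ethyl-bearing ketene uses its carbon-oxygen double bond, C2-O3, and the carbon-carbon double bond beside it stays in place. The methoxy-bearing ketene uses its carbon-carbon double bond, C8-C6, and the oxygen on C6 stays in place.

Two bonds form. C8-C2 joins the methoxy-bearing carbon to the central carbon of the other ketene, and C6-O3 joins the central carbon of the methoxy-bearing ketene to the oxygen of the other. C8-C6 drops to a single bond, and C2-O3 drops to a single bond.

The product holds a new four-membered ring of C2, O3, C6 and C8. C8 now bears the methyl and methoxy groups and two ring bonds, and it is drawn as a stereocentre. C6 is a ring carbonyl carbon, and C2 carries a double bond to the ethyl- and methyl-bearing carbon outside the ring. O3 is the ring oxygen, bonded to C2 and C6.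

Gas phase, electronic energies, barriers from the separated molecules; the geometries come from B3LYP-D3(BJ)/def2-SVP. This step's barrier reads 21.3 kcal/mol at B3LYP/def2-SVP and 12.8 kcal/mol at B3LYP-D3(BJ)/def2-SVP, a move by -8.5 kcal/mol. In its class, 266 steps computed alike, the same change comes to -6.1 kcal/mol in the median and to between -7.6 kcal/mol and -4.8 kcal/mol in eight of ten: this step lies under the lower end of that span. The barrier at B3LYP/def2-SVP with the class's median added came within 1.5 kcal/mol of the barrier at B3LYP-D3(BJ)/def2-SVP in eight of ten or more of these steps: allow for as much on a next step of the class. Tried on this step: 15.2 kcal/mol expected, 12.8 kcal/mol found at B3LYP-D3(BJ)/def2-SVP: off by 2.4 kcal/mol, outside the allowance.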